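The acetoxymethyl member: `CC(=O)OCc1cc[c:7](-[c:6]2[n:2][o:3][c:1](=O)[o:5]2)cn1>>CC(=O)OCc1cc[c:7]([N:2]=[C:6]=[O:5])cn1.O=[C:1]=[O:3]`. The oxazol-2-yl member: `O=[c:1]1[o:3][n:2][c:6](-[c:7]2ccc(-c3ncco3)nc2)[o:5]1>>O=[C:1]=[O:3].c1coc(-c2cc[c:7]([N:2]=[C:6]=[O:5])cn2)n1`. Taken from left to right as drawn, each of the two reactions is a loss of carbon dioxide from a dioxazolone to an isocyanate (the Lossen type).

One group is swapped between the two structures: the acetoxymethyl member carries an acetoxymethyl group on its pyridine ring, and the oxazol-2-yl member carries an oxazol-2-yl ring in that place. On the left-hand side of each reaction stands a single molecule, a pyridine with a dioxazolone ring attached through a carbon-carbon bond. That dioxazolone ring has five ring atoms, two carbons, two oxygens and a nitrogen, and a carbonyl oxygen outside the ring. By the labels, the ring runs C6, N2, O3, C1, O5 and back to C6, and C7 is the pyridine carbon that bears it. On the right-hand side stand two molecules: a pyridine with an isocyanate group, and carbon dioxide. The isocyanate is built from N2, C6 and O5, with N2 on C7. The carbon dioxide is built from C1, O3 and the carbonyl oxygen. In both reactions C7-N2 forms, and C7-C6, N2-O3 and C1-O5 break. C6-O5 and O3-C1 each rise to a double bond. The swapped group sits further off, on the pyridine carbon opposite C7, with two ring atoms between it and C7 on either route round the ring, on the left-hand side and the right-hand side alike.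

The same structures, those optimised in the gas phase, are used in both media; only the medium changes; the reaction energies stay electronic and at B3LYP-D3(BJ)/def2-SVP; for both members the reaction energy is taken between the separate, relaxed molecules of the two sides, right-hand side less left-hand side; reaction energies are ranked with their signs, the more negative being the lower, and not ranked at 1.0 kcal/mol or less apart. In the gas phase the reaction energy of the acetoxymethyl member is -42.0 kcal/mol and that of the oxazol-2-yl member -42.0 kcal/mol: to the tenth the two values agree, too close to call. In a conductor-like polarizable continuum model of acetonitrile the acetoxymethyl member shows a reaction energy of -40.2 kcal/mol, the oxazol-2-yl member one of -41.4 kcal/mol; the difference comes to 1.2 kcal/mol, and the lower value belongs to the oxazol-2-yl member. The difference, the oxazol-2-yl member's reaction energy less the acetoxymethyl member's, is itself a reaction energy: that of a formal exchange, the oxazol-2-yl member's reaction run forwards and the acetoxymethyl member's run backwards. The shifts from the gas phase to the conductor-like model of acetonitrile are +1.8 kcal/mol (the acetoxymethyl member) and +0.6 kcal/mol (the oxazol-2-yl member); the difference reads 0.0 kcal/mol in the gas phase and -1.2 kcal/mol in the conductor-like model of acetonitrile and so changes by 1.2 kcal/mol. From 190 reactions of this class 269 pairs were formed and counted: the median shift of a reaction energy is 1.1 kcal/mol in size, the median change of a difference 0.2 kcal/mol; eight in ten differences change by 0.5 kcal/mol or less; of 104 pairs with a lower member in the gas phase, that member is still the lower in the conductor-like model of acetonitrile in 96, the other one in none, and the call is too close in 8; this pair is one of the pairs counted for the class. For one more pair from the class, the difference in the conductor-like model of acetonitrile can be put equal to the one in the gas phase, a rule that is off by 0.5 kcal/mol or less eight times out of ten; the lower member stays the lower in 96 of 104 pairs that can be ranked; single reaction energies are shifted at least twice as much, 1.1 kcal/mol against 0.2 kcal/mol in the median; agreement between the two settings is counted; the accuracy of the continuum model is a separate matter. For this pair the rule is off by 1.2 kcal/mol, a miss outside the 0.5 kcal/mol that covers eight pairs in ten; in the gas phase no lower member can be named, while in the conductor-like model of acetonitrile the oxazol-2-yl member lies lower.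

How often such an estimate holds was counted on some computed cases of the class; for further cases it may hold less often.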